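`c1ccc(CC[C:2]#[CH:8])cc1.C[B:7](C)[Cl:5]`

I read a step like this from the drawing, and the drawing starts with three bonds: C2-B7 forms, C8-Cl5 forms and B7-Cl5 breaks. B7 stands in two of them and Cl5 stands in two of them. The reaction as drawn is `c1ccc(CC[C:2]#[CH:8])cc1.C[B:7](C)[Cl:5]>>C[B:7](C)/[C:2](CCc1ccccc1)=[CH:8]\[Cl:5]`. The step drawn here, read from left to right, is a haloboration of an alkyne, boron and the halogen adding to one side over four centres.

The alkyne is `[CH:8]#[C:2]CCc1ccccc1`, a terminal one: C8 carries the hydrogen, and C2, the other alkyne carbon, carries a chain of two methylene groups that ends in a phenyl ring. The boron partner is `C[B:7](C)[Cl:5]`, in which B7 holds two methyl groups and Cl5. In the drawn product, B7 stands on C2, Cl5 stands on C8, and a double bond joins C2 and C8. The two methyl groups stay on B7, the chain stays on C2 and the hydrogen stays on C8. All the drawn change lies at the four atoms B7, C2, C8 and Cl5. Cl5 changes partner, from B7 to C8, and B7 takes on C2 as a new neighbour.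

Now to the path itself. Unless something else is named, an energy here is an electronic energy at B3LYP-D3(BJ)/def2-SVP in the gas phase and a barrier is counted from the complex of the two partners. By bond order is meant the Wiberg bond order in the IAO basis. The path runs in one stage. Look at the pair B7 and C2 and the pair C8 and Cl5, with B7-Cl5 beside them: 24% of the way along the stretch of the path in which the bonds change, the electronic energy at B3LYP-D3(BJ)/def2-SVP in the gas phase lies 17.6 kcal/mol above the complex of the two partners; C2-B7 measures 2.02 Å (bond order 0.29), C8-Cl5 measures 2.62 Å (0.04), B7-Cl5 measures 1.89 Å (0.90).

Where does the transition state lie? The transition state lies at 41% of the stretch of the path in which the bonds change. How high is the climb to it? The calculation gives a barrier of 23.1 kcal/mol at B3LYP-D3(BJ)/def2-SVP in the gas phase, in electronic energy, above the complex of the two partners. Right beside it stands a barrier of 24.8 kcal/mol at ωB97M-V/def2-TZVP//B3LYP-D3(BJ)/def2-SVP in the gas phase, in electronic energy, above the complex of the two partners. How far have the bond changes come there? Judged by how far the bond changes have come at the transition state, 44% on average (under 40% early, over 60% late), the transition state is central; the per cent of the stretch says where it lies on the way, which is another measure. How does C2-B7 stand against the two bonds at Cl5 at that point? At the transition state, C8-Cl5 is less advanced than C2-B7, and C2-B7 is further along than B7-Cl5 at the transition state.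

Do the bonds change together or one after the other? Along the path B7-Cl5 and C8-Cl5 change together. Where on the path does each bond pass the midpoint of its change? C2-B7 reaches half of its change at 35% of the stretch of the path in which the bonds change, C8-Cl5 reaches half of its change at 49% of that stretch, and B7-Cl5 reaches half of its change at 49% of that stretch.

What do C2-B7, C8-Cl5 and B7-Cl5 look like near the close of that stretch? 98% of the way along the stretch of the path in which the bonds change, the electronic energy at B3LYP-D3(BJ)/def2-SVP in the gas phase lies 1.8 kcal/mol below the complex of the two partners; C2-B7 measures 1.58 Å (bond order 0.93), C8-Cl5 measures 1.79 Å (0.98), B7-Cl5 measures 2.71 Å (0.12). The point at 98% of that stretch is not the path's end: its energy stands 6.4 kcal/mol above the minimum at the product end of the path. The step has a -8.2 kcal/mol reaction energy at B3LYP-D3(BJ)/def2-SVP in the gas phase, in electronic energy, between the minima at the two ends of the path.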